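In `CC(C)[C:9](C)=[C:4]=O.FC(F)[CH:7]=[O:2]>>CC(C)[C@:9]1(C)[C:4](=O)[O:2][C@@H:7]1C(F)F` the bonds to be made are C9-C7 and C4-O2, while C9-C4 and C7-O2 stand as double bonds on the left and as single bonds on the right.

The step drawn here, read from left to right, is a [2+2] cycloaddition of a ketene with a carbonyl compound to a beta-lactone.

What are the two molecules on the left? The ketene is `C[C:9](=[C:4]=O)C(C)C`: C4 stands between C9 and the ketene oxygen, with a double bond to each. The carbonyl compound is the aldehyde `[O:2]=[CH:7]C(F)F`, difluoroacetaldehyde, in which C7 and O2 make up the carbonyl group.

What sits at the reacting atoms? C9 bears a methyl group and an isopropyl group. C7 bears a hydrogen atom and a difluoromethyl group. O2 has C7 as its one neighbour on the left, and C4 has C9 and the ketene oxygen as its two.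

What stands on the right? The beta-lactone `CC(C)[C@:9]1(C)[C:4](=O)[O:2][C@@H:7]1C(F)F` holds a four-membered ring. That ring runs from C9 through C4 and O2 to C7, and the new bond from C7 to C9 closes it. C4 is now the carbonyl carbon of the lactone, with its oxygen outside the ring. C9 and C7 are stereocentres, each drawn with a defined configuration.

All energies are electronic energies in the gas phase; both levels are run on one set of geometries, from B3LYP-D3(BJ)/def2-SVP; by reaction energy is meant the difference between the separate, relaxed molecules of the two sides.

This step's reaction energy reads -32.8 kcal/mol at B3LYP/def2-SVP and -39.8 kcal/mol at B3LYP-D3(BJ)/def2-SVP: the reaction energy shifts by -7.0 kcal/mol.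

Among the 383 steps counted for this class, the same change of level shifts the reaction energy by -5.6 kcal/mol in the median, by -7.2 kcal/mol to -4.3 kcal/mol in eight of ten; this step is among those counted and lies inside that span.

On a further step of the class, take 5.6 kcal/mol off the value at B3LYP/def2-SVP, and the result estimates its reaction energy at B3LYP-D3(BJ)/def2-SVP, usually to within 1.6 kcal/mol, that span's farthest reach from its median; what the margin covers is the shift's spread among the counted steps, not the error of either level.

Applied to this step, the rule turns -32.8 kcal/mol into -38.4 kcal/mol (less 5.6 kcal/mol); the calculation at B3LYP-D3(BJ)/def2-SVP has -39.8 kcal/mol; the difference, 1.4 kcal/mol, is inside the margin.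

How often such an estimate holds was counted on some computed cases of the class; for further cases it may hold less often.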